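Here is the step for today, drawn with its labels: `COC(=O)C[C:8]1([C:1](=O)[N:7]=[N+:2]=[N-:6])CCCC1>>COC(=O)C[C:8]1([N:7]=[C:1]=O)CCCC1.[N:2]#[N:6]`.

The step drawn here, read from left to right, is a Curtius rearrangement.

Which bonds have to be made and broken? C8-N7 forms, C8-C1 breaks, and N7-N2 breaks.

What do you have on the left? One molecule, `COC(=O)C[C:8]1([C:1](=O)[N:7]=[N+:2]=[N-:6])CCCC1`, an acyl azide. Its three nitrogens form a chain, N7, N2, N6: N7 is bonded to C1 and carries a double bond to N2, and N2 carries a double bond to N6. N2 bears a formal positive charge and N6 a formal negative charge. C1 is a carbonyl carbon, with a double bond to oxygen and single bonds to N7 and C8. What sits on C8? Besides C1, it carries two ring carbons and a methylene group that leads to a methyl ester. The ring in this molecule is a carbocycle of five atoms.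

And on the right? You have two molecules. One is the isocyanate `COC(=O)C[C:8]1([N:7]=[C:1]=O)CCCC1`, in which N7 is bonded to C8, and C1 carries double bonds to N7 and to oxygen. The other is dinitrogen, `[N:2]#[N:6]`, made up of N2 and N6 alone.

What happens between atoms that stay bonded to each other? C1-N7 rises to a double bond. N2-N6, drawn double in the reactant, is a triple bond in the dinitrogen. Both products are drawn as neutral molecules.

The two levels differ in how the energy is computed, not in the structures: the geometries are those of B3LYP-D3(BJ)/def2-SVP; the energies are electronic, in the gas phase; by reaction energy is meant the difference between the separate, relaxed molecules of the two sides.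

This step's reaction energy reads -45.2 kcal/mol at B3LYP-D3(BJ)/def2-SVP and -50.3 kcal/mol at B3LYP-D3(BJ)/def2-TZVP: the reaction energy shifts by -5.1 kcal/mol.

For this class (224 counted steps), shifts run from -5.4 kcal/mol to -4.5 kcal/mol in eight cases of ten, with a median of -4.8 kcal/mol; among those counted, this step lies inside that span.

Given a further step of the class, the class's rule gives that step's reaction energy at B3LYP-D3(BJ)/def2-TZVP as the one at B3LYP-D3(BJ)/def2-SVP less 4.8 kcal/mol, usually to within 0.6 kcal/mol, as far as that span reaches from the median; that margin is on the change of level alone.

Applied to this step, the rule turns -45.2 kcal/mol into -50.0 kcal/mol (less 4.8 kcal/mol); the value computed at B3LYP-D3(BJ)/def2-TZVP is -50.3 kcal/mol; the two values lie 0.3 kcal/mol apart, inside the margin.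

How often such an estimate holds was counted on some computed cases of the class; for further cases it may hold less often.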